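`Clc1cccc([N:2]=[N+:4]=[N-:8])c1.C/[CH:3]=[CH:1]/C=O`

The ring in which the bonds change has five atoms at the saddle point, N2, N4 and N8 of the azide and C1 and C3 of the alkene, in this step: `Clc1cccc([N:2]=[N+:4]=[N-:8])c1.C/[CH:3]=[CH:1]/C=O>>C[C@@H:3]1[N:8]=[N:4][N:2](c2cccc(Cl)c2)[C@H:1]1C=O`.

The step drawn here, read from left to right, is a 1,3-dipolar cycloaddition of an azide to an alkene.

N2 carries the chlorophenyl ring, C1 carries the aldehyde group and C3 carries the methyl group. Two bonds form, N2-C1 and N8-C3. C1-C3 drops to a single bond. N2-N4 drops to a single bond as well. The product is a five-membered ring of three nitrogens and two carbons, with the aldehyde group on C1 and the methyl group on C3.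

The saddle point and the minima on both sides were optimised at B3LYP-D3(BJ)/def2-SVP in gas phase. Every other level in this account is a single point on those geometries. Anyone who plans around a barrier from a paper has to ask what its level does to it. What does another basis set do to this barrier? What does another functional do? And what becomes of the reaction energy? For all that comes now, unless the sentence names something else, read every energy as electronic energy at B3LYP-D3(BJ)/def2-SVP in the gas phase and every barrier as measured from the separated molecules.

Take the basis set on its own: going from B3LYP-D3(BJ)/def2-SVP to B3LYP-D3(BJ)/def2-TZVP//B3LYP-D3(BJ)/def2-SVP, in electronic energy in the gas phase, raises the barrier, counted from the separated molecules, by 4.6 kcal/mol. Now a different functional with a different basis set as well: going from B3LYP-D3(BJ)/def2-SVP to M06-2X/6-31G(d)//B3LYP-D3(BJ)/def2-SVP, in electronic energy in the gas phase, raises the barrier, counted from the separated molecules, by 3.3 kcal/mol. Stay with that functional and change the basis set: going from B3LYP-D3(BJ)/def2-SVP to M06-2X/def2-TZVP//B3LYP-D3(BJ)/def2-SVP, in electronic energy in the gas phase, raises the barrier, counted from the separated molecules, by 9.2 kcal/mol. With that same basis set, take one further functional: going from B3LYP-D3(BJ)/def2-SVP to ωB97M-V/def2-TZVP//B3LYP-D3(BJ)/def2-SVP, in electronic energy in the gas phase, raises the barrier, counted from the separated molecules, by 6.6 kcal/mol.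

What figure does each level put on the barrier itself? On the geometries optimised at B3LYP-D3(BJ)/def2-SVP, the saddle point's and those of the minima on both sides, the barrier in electronic energy above the separated molecules in the gas phase comes to 12.9 kcal/mol at B3LYP-D3(BJ)/def2-SVP, 17.5 kcal/mol at B3LYP-D3(BJ)/def2-TZVP, 16.2 kcal/mol at M06-2X/6-31G(d), 22.1 kcal/mol at M06-2X/def2-TZVP and 19.5 kcal/mol at ωB97M-V/def2-TZVP.

Now the two ends of the path. On the left stand the azide and the alkene as separate molecules, on the right the closed ring. What does each level give for the energy between them? The level of the geometries gives a reaction energy that comes to -23.2 kcal/mol between the separate, relaxed molecules of the two sides, in electronic energy at B3LYP-D3(BJ)/def2-SVP in the gas phase. With only the basis set changed, the calculation has a reaction energy that comes to -16.7 kcal/mol between the separate, relaxed molecules of the two sides, in electronic energy at B3LYP-D3(BJ)/def2-TZVP//B3LYP-D3(BJ)/def2-SVP in the gas phase. The next single point gives a reaction energy that comes to -30.7 kcal/mol between the separate, relaxed molecules of the two sides, in electronic energy at M06-2X/6-31G(d)//B3LYP-D3(BJ)/def2-SVP in the gas phase. Its functional with the other basis set brings a reaction energy that comes to -23.6 kcal/mol between the separate, relaxed molecules of the two sides, in electronic energy at M06-2X/def2-TZVP//B3LYP-D3(BJ)/def2-SVP in the gas phase. The further functional comes out with a reaction energy that comes to -27.0 kcal/mol between the separate, relaxed molecules of the two sides, in electronic energy at ωB97M-V/def2-TZVP//B3LYP-D3(BJ)/def2-SVP in the gas phase.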